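On seeing `CC(C)/[CH:6]=[S+:7]/[O-:8].COC(=O)[CH:3]=[CH2:5]>>COC(=O)[C@@H:3]1[O:8][S:7][C@H:6](C(C)C)[CH2:5]1` the forecaster pictured a carbon-sulfur-oxygen unit adding across a carbon-carbon double bond. As drawn, from left to right, this step is a 1,3-dipolar cycloaddition of a sulfine (a thiocarbonyl oxide) to an alkene. Partner A is `CC(C)/[CH:6]=[S+:7]/[O-:8]`, which bears C6, S7 and O8, and partner B is `[CH2:5]=[CH:3]C(=O)OC`, which bears C3 and C5.

Let us read the drawing together. C6 bears the isopropyl group, S7 stands between C6 and O8, C3 bears the ester group, and C5 is the methylene end. Two bonds form, C6-C5 and O8-C3, and the product ring holds five atoms: C3, O8, S7, C6 and C5.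

Now we follow the forecaster's reasoning. The forecaster reasoned that C6 would be the nucleophilic end of partner A. The forecaster reasoned that C5 would be the electrophilic end of partner B because the ester group would pull density away from it. From that pairing the forecaster expected C6-C5 to be fairly well advanced at the transition state. The forecaster expected O8-C3 to stay long since oxygen would be the harder and less polarizable end. The forecaster judged the transition state early since both forming bonds should remain long next to their final values. The forecaster expected a moderate barrier above the complex of the two partners.

Now we turn to the calculation. The path has a single stage, and its saddle point has a single imaginary frequency of 380i cm-1.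

We begin with the carbon end of the new ring, where the optimised structure has C6-C5 at 2.06 Å at the transition state. The forecast of 2.20 Å for C6-C5 was 0.14 Å too long, which counts as a hit. For comparison we write beside it C6-C5 at 1.55 Å at the product end of the path.

Over at the oxygen end, the saddle point has O8-C3 at 2.35 Å at the transition state. The forecast of 2.55 Å for O8-C3 was 0.20 Å too long. Beside that figure we write O8-C3 at 1.41 Å at the product end of the path.

How far have the bonds come? The charges are IAO charges and the bond orders are of Wiberg's kind, in the IAO basis, at B3LYP-D3(BJ)/def2-SVP. For the two new bonds we write down C6-C5 with a bond order of 0.48 at the transition state and O8-C3 with a bond order of 0.23. Among the bonds already in place we find C6-S7 with a bond order of 1.26, C5-C3 with a bond order of 1.46 and S7-O8 with a bond order of 1.20. C6-C5 has made 48% of its change in bond order, and O8-C3 has made 23% of its change in bond order. The two forming bonds have made 35% of their change in bond order on average. The blind forecast that the transition state would be early holds: the transition state is early.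

What about the motion at the saddle point? C6-C5 makes up 79% of the stretching of the two forming bonds in the imaginary mode, and O8-C3 makes up 21% of the stretching of the two forming bonds in the imaginary mode. C6-C5 is further along than O8-C3 at the transition state.

Let us look at the frontier orbitals next. Partner A offers the HOMO of partner A at -6.7 eV at B3LYP-D3(BJ)/def2-SVP and the LUMO of partner A at -1.9 eV at B3LYP-D3(BJ)/def2-SVP. Partner B offers the HOMO of partner B at -7.6 eV at B3LYP-D3(BJ)/def2-SVP and the LUMO of partner B at -1.4 eV at B3LYP-D3(BJ)/def2-SVP. The gap from the HOMO of partner B to the LUMO of partner A at B3LYP-D3(BJ)/def2-SVP, 5.7 eV, is larger than the gap from the HOMO of partner A to the LUMO of partner B at B3LYP-D3(BJ)/def2-SVP, 5.2 eV.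

We have reached the energies, and we fix the convention on the board. Unless something else is named, an energy here is an electronic energy at ωB97M-V/def2-TZVP on geometries from B3LYP-D3(BJ)/def2-SVP in the gas phase, and a barrier is counted from the complex of the two partners. We start with the price of deforming each partner, and the calculation gives an electronic distortion energy of partner A of 15.6 kcal/mol at B3LYP-D3(BJ)/def2-SVP in the gas phase. Next comes an electronic distortion energy of partner B of 8.7 kcal/mol at B3LYP-D3(BJ)/def2-SVP in the gas phase. Against these two stands an electronic interaction energy of -21.3 kcal/mol between the two distorted partners at the transition state at B3LYP-D3(BJ)/def2-SVP in the gas phase. The 15.6 kcal/mol of electronic energy to distort partner A, the 8.7 kcal/mol of electronic energy to distort partner B and the electronic interaction energy of -21.3 kcal/mol between them add up to the barrier of 3.0 kcal/mol in electronic energy above the separated molecules at B3LYP-D3(BJ)/def2-SVP in the gas phase.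

Across the whole step we have a reaction energy of -28.3 kcal/mol in electronic energy between the minima at the two ends of the path at ωB97M-V/def2-TZVP//B3LYP-D3(BJ)/def2-SVP in the gas phase. The final entry on our board is a barrier in electronic energy above the complex of the two partners at ωB97M-V/def2-TZVP//B3LYP-D3(BJ)/def2-SVP in the gas phase that comes to 20.0 kcal/mol. The blind forecast of 13.5 kcal/mol for the barrier in electronic energy above the complex of the two partners at ωB97M-V/def2-TZVP//B3LYP-D3(BJ)/def2-SVP in the gas phase was 6.5 kcal/mol too low.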